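`C[C:8](C)=[S+:9][O-:3].c1coc([C:4]#[CH:5])c1`

Two methyl groups sit on C8, the carbon end of the sulfine, and the only other atom attached to C8 is S9. S9 carries the formal positive charge and O3 the formal negative one, so C8, S9 and O3 make up the three-atom chain of this partner. On the alkyne, C4 bears the furan ring, joined through the ring carbon next to the ring oxygen, and C5 is the terminal carbon with its one hydrogen. Written out, the step is `C[C:8](C)=[S+:9][O-:3].c1coc([C:4]#[CH:5])c1>>C[C:8]1(C)[S:9][O:3][CH:5]=[C:4]1c1ccco1`. The step drawn here, read from left to right, is a 1,3-dipolar cycloaddition of a sulfine (a thiocarbonyl oxide) to an alkyne.

Reading across the arrow: two bonds form, C8-C4 and O3-C5. The new ring in the drawn product has five atoms: C8, S9, O3, C5 and C4. C4-C5 is a triple bond on the left and a double bond on the right, and C8-S9 is a double bond on the left and a single bond on the right. The formal charges on S9 and O3 are gone on the right. In the drawn product C8 is a ring carbon bearing both methyl groups, C4 is a ring carbon bearing the furan ring, and C5 keeps its hydrogen and is bonded to O3.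

Now the path itself. Barriers are counted from the complex of the two partners; unless something else is named they are given in electronic energy, in the gas phase, at B3LYP-D3(BJ)/def2-SVP. Also, by bond order is meant the Wiberg bond order in the IAO basis, by charge the IAO charge. The path has a single stage.

The atoms to watch are C8 and C4 on one side of the new ring and O3 and C5 on the other. In the calculation, at 3% of the stretch of the path in which the bonds change the electronic energy at B3LYP-D3(BJ)/def2-SVP in the gas phase is 11.2 kcal/mol above the complex of the two partners, with C8-C4 at 2.81 Å (bond order 0.04), O3-C5 at 2.32 Å (0.10).

Where does the transition state lie? The transition state comes at 36% of the stretch of the path in which the bonds change. How high does it stand? The computed climb is a barrier in electronic energy above the complex of the two partners at B3LYP-D3(BJ)/def2-SVP in the gas phase that comes to 21.5 kcal/mol. Beside it stands a barrier in electronic energy above the complex of the two partners at ωB97M-V/def2-TZVP//B3LYP-D3(BJ)/def2-SVP in the gas phase that comes to 30.1 kcal/mol. How far have the two forming bonds come at that saddle point? The two forming bonds have made 32% of their change in bond order at the transition state, on average: by that measure (under 40% early, over 60% late) it is early; where it lies on the way, in per cent of the stretch, is another measure.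

C8-C4 and O3-C5 are the bonds to read again on the other side of the saddle point. Along the computed path, at 76% of the stretch of the path in which the bonds change the electronic energy at B3LYP-D3(BJ)/def2-SVP in the gas phase is 10.6 kcal/mol below the complex of the two partners, with C8-C4 at 2.02 Å (bond order 0.71), O3-C5 at 1.40 Å (1.02). The point at 76% of that stretch is not the path's end: its energy stands 40.8 kcal/mol above the minimum at the product end of the path. The step comes with a reaction energy in electronic energy between the minima at the two ends of the path at B3LYP-D3(BJ)/def2-SVP in the gas phase that comes to -51.4 kcal/mol. A basis as small as def2-SVP describes oxidised sulfur poorly. On the same geometries the more reliable ωB97M-V/def2-TZVP gives this step a reaction energy of -42.4 kcal/mol.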